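`CCC[C:6]1=[CH:8][CH2:3][N:4]1C(C)=O`

One position changes in this series, the group on C6, and seven groups are tried there: propyl, cyanomethyl, 4-methoxyphenyl, 1,3-dioxolan-2-yl, pentafluorophenyl, dimethoxymethyl and ethyl. Before any number, what do all seven share? Take the propyl member as drawn: `CCC[C:6]1=[CH:8][CH2:3][N:4]1C(C)=O>>CCC/[C:6]([CH:8]=[CH2:3])=[N:4]\C(C)=O`. The reactant, `CCC[C:6]1=[CH:8][CH2:3][N:4]1C(C)=O`, holds a four-membered ring of one nitrogen and three carbons. An acetyl group stands on N4, and C6 and C8 carry the ring's double bond. N4-C3 breaks and the ring opens. N4-C6 rises to a double bond, C8-C3 rises to a double bond, and C6-C8 drops to a single bond. The product, `C=C/C(CCC)=N/C(C)=O`, is an open chain.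

What differs, then? The varied group sits on C6, which is bonded to N4, an end of the breaking bond. As drawn, the groups fall into three sets by the atom joined to C6. Propyl, ethyl and cyanomethyl attach through a methylene carbon. 4-methoxyphenyl and pentafluorophenyl attach through a carbon of a benzene ring. 1,3-dioxolan-2-yl and dimethoxymethyl attach through a carbon that bears two oxygen atoms.

How high is the barrier to this ring opening in each set? Energies are given in electronic energy at ωB97M-V/def2-TZVP//B3LYP-D3(BJ)/def2-SVP in the gas phase and a barrier is counted from the minimum at the reactant end of the path, unless something else is named. Among the groups joined through a methylene carbon, the barrier in electronic energy above the minimum at the reactant end of the path at ωB97M-V/def2-TZVP//B3LYP-D3(BJ)/def2-SVP in the gas phase for the cyanomethyl member, 36.2 kcal/mol, is lower than that for the propyl member, 37.5 kcal/mol. The third of that set comes with a barrier of 37.3 kcal/mol in electronic energy above the minimum at the reactant end of the path at ωB97M-V/def2-TZVP//B3LYP-D3(BJ)/def2-SVP in the gas phase for the ethyl member. Across the other two sets, the barrier in electronic energy above the minimum at the reactant end of the path at ωB97M-V/def2-TZVP//B3LYP-D3(BJ)/def2-SVP in the gas phase for the pentafluorophenyl member, 37.1 kcal/mol, and that for the dimethoxymethyl member, 36.4 kcal/mol, are about the same. The second benzene-ring group has a barrier of 37.3 kcal/mol in electronic energy above the minimum at the reactant end of the path at ωB97M-V/def2-TZVP//B3LYP-D3(BJ)/def2-SVP in the gas phase for the 4-methoxyphenyl member. For the one group still open, the highest barrier in electronic energy above the minimum at the reactant end of the path at ωB97M-V/def2-TZVP//B3LYP-D3(BJ)/def2-SVP in the gas phase in the series is 38.7 kcal/mol, for the 1,3-dioxolan-2-yl member. How wide is the whole series? The seven members span a range of 2.5 kcal/mol between the lowest and the highest value of the barrier in electronic energy above the minimum at the reactant end of the path at ωB97M-V/def2-TZVP//B3LYP-D3(BJ)/def2-SVP in the gas phase in the series.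

What of the reaction energy, member by member? Ring opening comes with a reaction energy of -5.3 kcal/mol in electronic energy between the minima at the two ends of the path at ωB97M-V/def2-TZVP//B3LYP-D3(BJ)/def2-SVP in the gas phase for the ethyl member and a reaction energy of -7.6 kcal/mol in electronic energy between the minima at the two ends of the path at ωB97M-V/def2-TZVP//B3LYP-D3(BJ)/def2-SVP in the gas phase for the propyl member. The cyano group on the methylene carbon gives a reaction energy of -8.1 kcal/mol in electronic energy between the minima at the two ends of the path at ωB97M-V/def2-TZVP//B3LYP-D3(BJ)/def2-SVP in the gas phase for the cyanomethyl member. The benzene-ring set gives a reaction energy of -7.3 kcal/mol in electronic energy between the minima at the two ends of the path at ωB97M-V/def2-TZVP//B3LYP-D3(BJ)/def2-SVP in the gas phase for the pentafluorophenyl member and a reaction energy of -8.5 kcal/mol in electronic energy between the minima at the two ends of the path at ωB97M-V/def2-TZVP//B3LYP-D3(BJ)/def2-SVP in the gas phase for the 4-methoxyphenyl member. The set with two oxygen atoms gives a reaction energy of -11.1 kcal/mol in electronic energy between the minima at the two ends of the path at ωB97M-V/def2-TZVP//B3LYP-D3(BJ)/def2-SVP in the gas phase for the dimethoxymethyl member and a reaction energy of -12.6 kcal/mol in electronic energy between the minima at the two ends of the path at ωB97M-V/def2-TZVP//B3LYP-D3(BJ)/def2-SVP in the gas phase for the 1,3-dioxolan-2-yl member.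

That leaves the transition state itself. Charges are IAO charges and bond orders are Wiberg bond orders in the IAO basis, at B3LYP-D3(BJ)/def2-SVP. How far along the path does it stand? In the calculation, the transition state is central in all seven members. A distance is still needed: what does the breaking bond measure in each set? The methylene set has N4-C3 measuring 2.06 Å at the transition state of the ethyl member, N4-C3 measuring 2.06 Å at the transition state of the propyl member and N4-C3 measuring 2.06 Å at the transition state of the cyanomethyl member. The optimised structures of the benzene-ring set have N4-C3 measuring 2.07 Å at the transition state of the pentafluorophenyl member and N4-C3 measuring 2.04 Å at the transition state of the 4-methoxyphenyl member. The set with two oxygen atoms has N4-C3 measuring 2.04 Å at the transition state of the 1,3-dioxolan-2-yl member and N4-C3 measuring 2.04 Å at the transition state of the dimethoxymethyl member.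

And what charge does the departing nitrogen carry at that point? The methylene set shows a charge of -0.29 e on N4 at the transition state of the ethyl member, a charge of -0.29 e on N4 at the transition state of the propyl member and a charge of -0.27 e on N4 at the transition state of the cyanomethyl member. The benzene-ring set shows a charge of -0.28 e on N4 at the transition state of the pentafluorophenyl member and a charge of -0.27 e on N4 at the transition state of the 4-methoxyphenyl member. The set with two oxygen atoms shows a charge of -0.25 e on N4 at the transition state of the 1,3-dioxolan-2-yl member and a charge of -0.26 e on N4 at the transition state of the dimethoxymethyl member.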